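The reactant `C[C@@:5]1(c2ccc(C#N)cc2)[CH2:8][C:2](=O)[O:3]1` is a lactone with a four-membered ring. C5 is a quaternary carbon: it carries a methyl group, an aryl ring with a cyano group in the para position, the ring oxygen O3 and the ring methylene C8. C8 joins C5 to the carbonyl carbon C2, and C2 closes the ring through O3. The products as drawn are `[CH2:8]=[C:5](C)c1ccc(C#N)cc1` and `O=[C:2]=[O:3]`. C8-C2 and C5-O3 break, C8-C5 rises to a double bond and O3-C2 rises to a double bond.

The forecaster reasoned that the ring oxygen should leave C5 ahead of the other cleavage. A tertiary benzylic centre should carry the developing positive charge well. The forecaster judged that the cyano group would pull against that charge and raise the barrier somewhat. Opening the small ring was expected to lower the barrier relative to an open-chain fragmentation. The forecaster reasoned that a conjugated alkene and the second carbon-oxygen pi bond of carbon dioxide should outweigh the two sigma bonds lost. The forecaster expected a clear release of energy, and it thought the loss of one strong carbon-oxygen single bond would limit that release.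

To fix the terms of the discussion, what follows is electronic energy at ωB97M-V/def2-TZVP on geometries from B3LYP-D3(BJ)/def2-SVP in the gas phase wherever nothing else is named, with each barrier counted from the reactant at its lowest located minimum. For the cleavage of this ring, the calculation finds a barrier in electronic energy above the reactant at its lowest located minimum at ωB97M-V/def2-TZVP//B3LYP-D3(BJ)/def2-SVP in the gas phase that comes to 39.2 kcal/mol. The blind forecast of 36.0 kcal/mol for the barrier in electronic energy above the reactant at its lowest located minimum at ωB97M-V/def2-TZVP//B3LYP-D3(BJ)/def2-SVP in the gas phase came out 3.2 kcal/mol too low. For the whole step, the computed balance is a reaction energy of -7.7 kcal/mol in electronic energy between the separate, relaxed molecules of the two sides at ωB97M-V/def2-TZVP//B3LYP-D3(BJ)/def2-SVP in the gas phase. The blind forecast of -12.0 kcal/mol for the reaction energy in electronic energy between the separate, relaxed molecules of the two sides at ωB97M-V/def2-TZVP//B3LYP-D3(BJ)/def2-SVP in the gas phase came out 4.3 kcal/mol too low.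

A second starting point is open to the count, and from it the path has a barrier in electronic energy above the minimum at the reactant end of the path at ωB97M-V/def2-TZVP//B3LYP-D3(BJ)/def2-SVP in the gas phase that comes to 39.2 kcal/mol.

Turning to the level of theory, keeping the structures of the saddle point and of the minima on both sides as B3LYP-D3(BJ)/def2-SVP gave them, the barrier in electronic energy above the reactant at its lowest located minimum in the gas phase is 33.2 kcal/mol at B3LYP-D3(BJ)/def2-SVP, 32.5 kcal/mol at B3LYP-D3(BJ)/6-31G(d), 38.4 kcal/mol at PBE0-D3(BJ)/def2-SVP, 37.5 kcal/mol at ωB97X-D/6-311+G(d,p) and 39.2 kcal/mol at ωB97M-V/def2-TZVP. For the pair that shares a functional, set against B3LYP-D3(BJ)/def2-SVP, B3LYP-D3(BJ)/6-31G(d)//B3LYP-D3(BJ)/def2-SVP moves the barrier, counted from the reactant at its lowest located minimum, by 0.6 kcal/mol, which counts as about the same, both in electronic energy in the gas phase. For the pair that shares a basis set, set against B3LYP-D3(BJ)/def2-SVP, PBE0-D3(BJ)/def2-SVP//B3LYP-D3(BJ)/def2-SVP raises the barrier, counted from the reactant at its lowest located minimum, by 5.3 kcal/mol, both in electronic energy in the gas phase. Finally, set against B3LYP-D3(BJ)/def2-SVP, ωB97X-D/6-311+G(d,p)//B3LYP-D3(BJ)/def2-SVP raises the barrier, counted from the reactant at its lowest located minimum, by 4.4 kcal/mol, both in electronic energy in the gas phase.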